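Start with the bonds that change in this step, where a ketone meets an iron hydride complex: `CN1CCC[C@@H]([C:2](c2ccccc2)=[O:5])C1.[FeH2:3]<-1<-2(<-[C-]#[O+])<-[NH:9](CC[P:4]1(C(C)C)C(C)C)CC[P:1]2(C(C)C)C(C)C>>CN1CCC[C@@H]([C@H:2](c2ccccc2)[O-:5])C1.[FeH+:3]<-1<-2(<-[C-]#[O+])<-[NH:9](CC[P:1]1(C(C)C)C(C)C)CC[P:4]2(C(C)C)C(C)C`

As the drawing has it, C2-H3a forms, and Fe3-H3a breaks. In kind, the step is a hydride transfer from iron to a carbonyl carbon, which gives an ion pair. At the start Fe3 holds carbon monoxide and an amine pincer with two diisopropylphosphino arms. Coordinates and energies stem from a neural network potential named OrbMol v2.

Reading the drawing further, Fe3 also holds H3b beside H3a, and the pincer nitrogen N9 carries H9. P1 and P4 each reach N9 through a two-carbon chain, which closes two five-membered rings on Fe3. The ketone carbon C2 carries O5, a phenyl ring and a six-membered ring with one nitrogen, and that nitrogen bears a methyl group. In the end drawing C2 holds the former H3a, O5 has a negative charge, and Fe3 has a positive charge.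

The drawing leaves several things open. Do the ketone and the iron complex sit apart at the start? How far has H3a travelled at the top of the climb? Does H9 take part, and where does it finish? Does H3a lose all contact with iron at the end?

Now the shape at the three points. The two drawn molecules lie together as one complex at the start. No bond lengths are given for the start and the end, as too few were checked.

At the transition state C2-H3a comes to 1.67 Å, and at the transition state Fe3-H3a reads 1.67 Å. At the saddle point O5···H9 is 1.75 Å, and N9-H9 stands at 1.03 Å at the saddle point. O5-C2 is 1.25 Å at the saddle point, and Fe3-H3b is 1.55 Å in the transition structure. Fe3-N9 is 2.06 Å in the transition structure, and Fe3-P4 is 2.20 Å at the transition state. Fe3-P1 is 2.24 Å in the transition structure.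

At the end H3a still bridges to Fe3, though the drawing shows no bond. H9 stays on N9, and at the end it holds O5 in an ion pair, and its own move was not followed.

That leaves the energies: what does the climb cost, and where does the end sit against the start? OrbMol v2 imitates ωB97M-V/def2-TZVPD; a small network trained at this level on similar steps corrected its electronic energies. All three points were computed with paired spins, as a singlet. Energies are gas-phase electronic energy, measured from the starting minimum. The step climbs over a 6.0 kcal/mol barrier. The barrier counts from one arrangement and conformer of the partners, and a lower one is not ruled out. The end lies at 0.7 kcal/mol against the start, which counts as level. Zero-point energy is left out of the electronic energies, while a hydrogen moves in this step.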